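Student: How high is the barrier when `CN1C(=O)C[C@@H]1c1cccc(C#N)c1` falls apart, and what does the ring look like at the top of it?

Let me begin with somebody who saw only the drawn structures and had no number at hand. The forecaster thought at once of a four-membered ring coming apart into two pieces, with no intermediate on the way. The two pieces are `CN=C=O` and `C=Cc1cccc(C#N)c1`. Read the labels off the reaction, `C[N:9]1[C:8](=O)[CH2:2][C@@H:4]1c1cccc(C#N)c1>>C[N:9]=[C:8]=O.N#Cc1cccc([CH:4]=[CH2:2])c1`. C2-C8 breaks and C4-N9 breaks, while C2-C4 rises to a double bond and N9-C8 rises to a double bond.

The forecaster reasoned that the two breaking bonds are unlike in nature and should not come apart evenly. It expected C4-N9 to be the easier one to stretch. The forecaster argued that C4 is benzylic, so that whatever is left on C4 could spread into the aryl ring. It reasoned also that the nitrogen would take on lone-pair character and could start to conjugate with C8. The cyano group in the meta position was thought to give only a small extra help. For C2-C8 the forecaster pictured a bond between a methylene carbon and a carbonyl carbon that would have no such support. That bond should therefore stay the shorter of the two at the saddle point, and C4-N9 was expected to be the longer one.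

On the energy the forecaster reasoned that breaking two sigma bonds while only pi bonds form should be costly. It concluded that the barrier would be high. The forecaster judged from the uneven progress of the two bonds that the transition state should be called central.

Now to the calculation, geometry first. In the starting ring the optimised structure has C2-C8 at 1.54 Å at the reactant end of the path and C4-N9 at 1.46 Å. At the top of the path the carbonyl side of the ring shows C2-C8 at 1.68 Å at the transition state. The forecast of 2.05 Å for C2-C8 is 0.37 Å longer than the calculated value. On the benzylic side the same structure has C4-N9 at 2.52 Å. For this second distance, the forecast of 2.25 Å for C4-N9 is 0.27 Å shorter than the calculated value.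

Distances say where the atoms are; bond orders say what is left of the bonding. A word on conventions: charges are IAO charges and bond orders are Wiberg bond orders in the IAO basis, at B3LYP-D3(BJ)/def2-SVP. By that count C2-C8 has made 27% of its change in bond order at the transition state, and C4-N9 has made 82% of its change in bond order. The remaining two ring bonds show a bond order of 1.22 for C2-C4 and a bond order of 1.46 for N9-C8. Averaged over the pair, the two breaking bonds have made 55% of their change in bond order on average. As to where on the path the saddle point lies, the blind forecast that the transition state would be central holds: the transition state is central.

That leaves your question about the height. For the energies, the level is ωB97M-V/def2-TZVP//B3LYP-D3(BJ)/def2-SVP in the gas phase and the energies are given in electronic energy, unless something else is named; a barrier is counted from the minimum at the reactant end of the path. The climb from the ring comes out as a 54.5 kcal/mol barrier in electronic energy above the minimum at the reactant end of the path at ωB97M-V/def2-TZVP//B3LYP-D3(BJ)/def2-SVP in the gas phase. Set beside this number, the blind forecast of 46.0 kcal/mol for the barrier in electronic energy above the minimum at the reactant end of the path at ωB97M-V/def2-TZVP//B3LYP-D3(BJ)/def2-SVP in the gas phase lies 8.5 kcal/mol under the calculated value.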